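`CC(=O)OC[C:3](=[O:7])[CH2:8][Si:2](C)(C)C`

Read the drawn reaction for the bonds to be made and broken, Si2-O7 and Si2-C8: `CC(=O)OC[C:3](=[O:7])[CH2:8][Si:2](C)(C)C>>CC(=O)OC[C:3]([O:7][Si:2](C)(C)C)=[CH2:8]`. As drawn, from left to right, this step is a 1,3-shift of a silyl group from carbon to oxygen.

The reactant is a ketone. Its carbonyl carbon, C3, carries O7 by a double bond and has two carbon neighbours. One neighbour is C8, a methylene carbon with two hydrogens, and C8 is tied to silicon. The silicon atom, Si2, bears three methyl groups, so C8 is its fourth carbon substituent. The other neighbour of C3 is a second methylene carbon, and that one carries the oxygen of an acetate ester. The ester group has no labelled atom, and none of its bonds changes in this step. The reactant has no ring, and neither has the product. O7 and Si2 are unbonded in the reactant, and the chain between them runs from O7 to C3, from C3 to C8 and from C8 to Si2.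

Four bonds change between these labelled atoms. Si2-O7 forms and Si2-C8 breaks, and the three methyl groups stay on Si2. C8-C3 rises to a double bond. C3-O7 drops to a single bond. The product is a silyl enol ether: C8 is now a terminal methylene end with its two hydrogens, double-bonded to C3, and O7 now bears Si2 as well as C3. The acetate side chain on C3 stands as it did in the reactant.

Both barriers are electronic energies in the gas phase, counted from the reactant at its lowest located minimum, on geometries from B3LYP-D3(BJ)/def2-SVP. -4.3 kcal/mol: by so much this step's barrier moves from B3LYP-D3(BJ)/def2-SVP, 38.0 kcal/mol, to ωB97M-V/def2-TZVP, 33.7 kcal/mol. In its class, 83 steps computed alike, the same change comes to -3.5 kcal/mol in the median and to between -4.1 kcal/mol and -2.8 kcal/mol in eight of ten: this step lies under the lower end of that span. For a next step of this class computed alike: add the class's median to the barrier at B3LYP-D3(BJ)/def2-SVP and allow for 0.7 kcal/mol: in eight of ten or more of these steps the sum lay that near the barrier at ωB97M-V/def2-TZVP. This step's own sum, 34.5 kcal/mol, misses its barrier at ωB97M-V/def2-TZVP by 0.8 kcal/mol: more than the allowance; taken as it is, the barrier at B3LYP-D3(BJ)/def2-SVP misses that at ωB97M-V/def2-TZVP by 4.3 kcal/mol; this step is itself among the 83 steps counted.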